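`N[N:3]([CH:7]=O)[C:9](=O)O`

Which of the bonds C9-H7, C7-H7 and N3-C9 have to be made, and which broken, in `N[N:3]([CH:7]=O)[C:9](=O)O>>O=[CH:9]O.N[N:3]=[C:7]=O`? Steps of two public data sets, computed anew, with the same pattern of forming, breaking and order-changing bonds between the same elements make up its class.

Look at the reactant, `N[N:3]([CH:7]=O)[C:9](=O)O`, and start from its centre. N3 carries three substituents and no hydrogen: an amino group, whose nitrogen bears no label, and the two carbonyl carbons C7 and C9. What sits on C7? A doubly bonded oxygen and the hydrogen H7. That arm is a formyl group. And what sits on C9? A doubly bonded oxygen and a hydroxyl group. That arm is a carboxylic acid group, attached through its carbon to N3. You are looking at one nitrogen that holds two carbonyl carbons, of which C7 bears a hydrogen and C9 bears none.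

Now take the changes one by one. H7 passes from C7 to C9: C7-H7 breaks and C9-H7 forms. In the same step N3-C9 breaks, and N3-C7 rises to a double bond. What does that come to? Two bonds break, one forms, and one changes its order. The amino group on N3 and the hydroxyl group on C9 have no bond on that list. How do the reacting atoms stand at the saddle point? H7, C7, N3 and C9 form a ring of four atoms in the transition state.

What comes out? One molecule goes in and two leave, with no other partner involved: `O=[CH:9]O`, formic acid, with its new C9-H7 bond, and `N[N:3]=[C:7]=O`, an isocyanate, in which C7 bears double bonds to N3 and to its oxygen.

Counted from the minimum at the reactant end of the path: electronic energies, gas phase, geometries from B3LYP-D3(BJ)/def2-SVP throughout. Between B3LYP/def2-SVP and B3LYP-D3(BJ)/def2-SVP this step's barrier moves by +0.4 kcal/mol: from 77.6 kcal/mol to 78.0 kcal/mol. For that change the class's median is -0.3 kcal/mol over 86 steps computed alike; eight of ten lie between -0.7 kcal/mol and +0.2 kcal/mol; this step lies over the upper end of that span. A small median move, -0.3 kcal/mol: what counts on a next step of this class computed alike is the allowance, 0.5 kcal/mol around the barrier at B3LYP/def2-SVP with the median added: it held in eight of ten or more of these steps. On this step itself 77.6 kcal/mol with the median added gives 77.3 kcal/mol, 0.7 kcal/mol from the 78.0 kcal/mol at B3LYP-D3(BJ)/def2-SVP: outside that allowance; with nothing added the two barriers lie 0.4 kcal/mol apart; this step is itself among the 86 steps counted.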